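A vinyl group on an imine nitrogen and an ethyl group on a hydroxyl oxygen hold the reacting atoms of the step `C=N[CH:3]=[CH2:9].[OH:5][CH2:8][CH3:4]>>[O:5]=[CH2:8].C=N[CH:3]([CH3:9])[CH3:4]`. By its class are meant the steps of two public data sets, computed anew, that share its pattern of bonds formed, broken and changed in order between the same elements. In the imine partner, C3 is the vinyl carbon joined to the nitrogen and bears one hydrogen, while C9 is the methylene end of that vinyl group and bears two hydrogens. The double bond of the vinyl group joins C3 and C9. The nitrogen on C3 carries a double bond to a methylene group of its own, and that group stands outside the bond changes as drawn. In ethanol, O5 bears the hydroxyl hydrogen H5 and is joined to C8, a methylene carbon that bears the methyl carbon C4. Neither molecule carries a formal charge, and neither contains a ring as drawn.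

Two bonds form and two break. The hydroxyl hydrogen H5 passes from oxygen to carbon: O5-H5 breaks and H5-C9 forms. The methyl carbon C4 passes from C8 to the vinyl carbon: C8-C4 breaks and C4-C3 forms. C8-O5 rises to a double bond, and C3-C9 drops to a single bond. At the saddle point, the reacting atoms H5, O5, C8, C4, C3 and C9 form a ring of six atoms. The products are formaldehyde, built from C8 and O5, and a new imine whose nitrogen stands on C3, a carbon that now bears one hydrogen and the two methyl groups C4 and C9.

Geometries from B3LYP-D3(BJ)/def2-SVP; on them electronic energies in the gas phase, barriers from the separated molecules. This step's barrier reads 81.5 kcal/mol at B3LYP/def2-SVP and 75.1 kcal/mol at B3LYP-D3(BJ)/def2-SVP, a move by -6.4 kcal/mol. Eight of ten of the 68 steps of its class computed alike show a move between -8.1 kcal/mol and -5.6 kcal/mol, with a median of -6.6 kcal/mol: this step lies inside that span. The barrier at B3LYP/def2-SVP with the class's median added came within 1.5 kcal/mol of the barrier at B3LYP-D3(BJ)/def2-SVP in eight of ten or more of these steps: allow for as much on a next step of the class. On this step itself 81.5 kcal/mol with the median added gives 74.9 kcal/mol, 0.2 kcal/mol from the 75.1 kcal/mol at B3LYP-D3(BJ)/def2-SVP: within that allowance; with nothing added the two barriers lie 6.4 kcal/mol apart; this step is itself among the 68 steps counted.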